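Student: How high is the barrier for `F/[CH:5]=[C:3](c1ccccc1)/[CH:9]=[CH:8]\[CH:2]=[CH:11]/[CH3:7]>>F[CH2:5]/[C:3](c1ccccc1)=[CH:9]\[CH:8]=[CH:2]/[CH:11]=[CH2:7]`, and what does its transition state look like?

Tutor: The forecaster pictured the chain as a helically twisted array, with H7 passing between its two ends across opposite faces. It reasoned that the cis links along the chain would already hold C7 and C5 close enough in space for that twist.

Now let us look at the drawing slowly, before any number comes in. H7 sits on the methyl carbon C7 at one end of the chain, C5 at the other end carries the fluorine, and C3 carries the phenyl group. The chain runs from C7 through C11, C2, C8, C9 and C3 to C5. As drawn, H7-C7 breaks and H7-C5 forms. C7-C11, C2-C8 and C9-C3 each rise to a double bond, while C11-C2, C8-C9 and C3-C5 each drop to a single bond.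

The step drawn here, read from left to right, is a [1,7]-sigmatropic hydrogen shift.

What would the substituents do to the height of the climb? The forecaster judged that they would shift the barrier only a little from that of an unsubstituted triene. It reasoned that the phenyl group on C3 would help the transition state slightly through conjugation. It expected the fluorine to make C5 a somewhat better acceptor of the moving hydrogen, and that should lower the barrier slightly.

And the shape of the transition state? The forecaster argued that the product would be somewhat less stable, since a terminal methylene would be exposed and the fluorinated alkene carbon would become a fluoromethyl group. It concluded that the transition state would be central. It expected H7 to stand almost midway between the two carbons, with the forming bond to C5 a touch shorter than the breaking bond to C7.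

With all that written down, we can turn to the calculation and take one question at a time. Begin with the methyl carbon in the starting triene, which has H7-C7 measuring 1.11 Å at the reactant end of the path. Now take the saddle point, which has H7-C5 measuring 1.36 Å at the transition state. The forecast of 1.40 Å for H7-C5 was 0.04 Å too long, which counts as a hit. Beside it stands H7-C7 measuring 1.37 Å. The forecast of 1.43 Å for H7-C7 was 0.06 Å too long, which counts as a hit. H7-C5 at the transition state, 1.36 Å, and H7-C7, 1.37 Å, are about the same. Next comes H7-C5 measuring 1.11 Å at the product end of the path.

The saddle point itself has a single imaginary frequency of 1457i cm-1. Of the stretching of the two forming and breaking bonds in the imaginary mode, H7-C5 makes up 51%. The path runs in one stage.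

Next we need a measure of how far each bond has come. By bond order is meant the Wiberg bond order in the IAO basis, by charge the IAO charge, at B3LYP-D3(BJ)/def2-SVP. For the two bonds to the moving hydrogen, the calculation has H7-C5 with a bond order of 0.46 at the transition state and H7-C7 with a bond order of 0.45. Along the chain, the same structure carries C7-C11 with a bond order of 1.36, C2-C8 with a bond order of 1.40 and C9-C3 with a bond order of 1.40. Their neighbours in the chain stand at C11-C2 with a bond order of 1.45, C8-C9 with a bond order of 1.43 and C3-C5 with a bond order of 1.28.

How far along is the hydrogen transfer? H7-C5 stands at 50% of its change in bond order, and H7-C7 stands at 52% of its change in bond order. The two forming and breaking bonds have made 51% of their change in bond order on average. The blind forecast that the transition state would be central holds: this is a central transition state. Comparing the pair directly, H7-C7 and H7-C5 are about equally far along at the transition state.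

That leaves the energies, which were your first question. Barriers are counted from the minimum at the reactant end of the path; unless something else is named they are given in electronic energy, in the gas phase, at ωB97M-V/def2-TZVP//B3LYP-D3(BJ)/def2-SVP. The two ends of the path differ by a reaction energy of 4.0 kcal/mol in electronic energy between the minima at the two ends of the path at ωB97M-V/def2-TZVP//B3LYP-D3(BJ)/def2-SVP in the gas phase.

Does a polar medium change the picture? Going from the gas phase to the SMD (solvation model based on density) continuum model of acetonitrile at B3LYP-D3(BJ)/def2-SVP, in electronic energy, moves the barrier, counted from the reactant at its lowest located minimum, by 0.4 kcal/mol, which counts as about the same. For the nonpolar case, going from the gas phase to the SMD (solvation model based on density) continuum model of toluene at B3LYP-D3(BJ)/def2-SVP, in electronic energy, moves the barrier, counted from the reactant at its lowest located minimum, by 0.4 kcal/mol, which counts as about the same.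

Finally, the height of the climb across the functionals. On the geometries optimised at B3LYP-D3(BJ)/def2-SVP, the saddle point's and those of the minima on both sides, the barrier in electronic energy above the minimum at the reactant end of the path in the gas phase comes to 20.5 kcal/mol at B3LYP-D3(BJ)/def2-SVP, 21.7 kcal/mol at B3LYP-D3(BJ)/def2-TZVP, 20.0 kcal/mol at PBE0-D3(BJ)/def2-TZVP, 25.2 kcal/mol at ωB97X-D/6-311+G(d,p) and 28.0 kcal/mol at ωB97M-V/def2-TZVP. The blind forecast of 25.0 kcal/mol for the barrier in electronic energy above the minimum at the reactant end of the path at ωB97M-V/def2-TZVP//B3LYP-D3(BJ)/def2-SVP in the gas phase was 3.0 kcal/mol too low.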